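The forecaster thought first of an activated acyl group on seeing `COC(=O)[C@@H]1C[C@H](C[OH:4])NC(=O)N1.Cn1cc[n+:8]([C:5](C)=O)c1.CC(=O)[O-:3]>>COC(=O)[C@@H]1C[C@H](C[O:4][C:5](C)=O)NC(=O)N1.CC(=O)[OH:3].Cn1cc[n:8]c1`. In kind, the step is an acyl transfer from an acyl imidazolium ion to an alcohol, with a carboxylate taking the proton. The forecaster was given the drawings, the changing bonds, the method and the questions, and no number.

It reasoned that O4 would attack C5 of the acetyl methylimidazolium as the acetate pulled H4 away and the neutral methylimidazole left. The forecaster expected a concerted but asynchronous change, with any tetrahedral species at most a very shallow feature.

The forecaster pictured the reactants in the gas phase as an ion pair held by strong electrostatics. That pairing should cost something, since the acetate would have to stay turned toward the hydroxyl group while O4 reached C5 and the charges reorganized. The forecaster weighed this against three things that should help: an exceptionally strong electrophile in the acyl azolium, an unhindered primary hydroxyl group, and a loss of charge that should be strongly downhill in the gas phase. From that balance the forecaster reasoned toward a number for the barrier.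

For the proton, the forecaster reasoned that acetate was a much weaker gas-phase base than an alkoxide. It expected H4 to stay short of a full move until O4 had bonded substantially to C5 and become more acidic. The transition state should then show O4-H4 stretched beyond a normal hydroxyl length, with the proton shared and closer to O4.

For the leaving group, the forecaster judged C5-N8 long and weak in the acyl azolium. It expected that bond to lengthen noticeably as C5 pyramidalized and to stay unbroken at the saddle point. The forecaster reasoned that a strongly exergonic step should have a fairly early transition state.

The origin of energies and geometries is the neural network potential OrbMol v2. The potential aims to copy ωB97M-V with def2-TZVPD. Every electronic energy includes a correction from a small network taught on related steps at the potential's target DFT level. Gas-phase electronic energy is meant, counted from the path's first minimum; at the start of the path the molecules lie together as one complex. The calculation arrives at a 10.8 kcal/mol barrier. The blind forecast of 11.0 kcal/mol for the barrier lies 0.2 kcal/mol over the calculated value. The overall change carries a reaction energy of -8.3 kcal/mol from the first minimum to the last, the products staying together as one complex. One arrangement and conformer of the partners was followed, and a lower one may exist.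

On the bond to the acetyl carbon, the optimised structure has an O4-C5 distance of 1.92 Å in the transition state, set beside O4-C5 of length 1.37 Å at the path's product end. The proton's new partner shows H4-O3 measuring 1.15 Å at the saddle, with an H4-O3 distance of 0.98 Å at the path's product end. Bond orders are Wiberg values, taken from GFN2-xTB. The two forming bonds carry a bond order of 0.34 for O4-C5 in the transition structure and a bond order of 0.51 for H4-O3.

The bond to the leaving nitrogen carries a bond order of 0.84 for C5-N8. The computed geometry gives C5-N8 measuring 1.45 Å at the start of the path and C5-N8 measuring 1.51 Å at the saddle. The forecast of 1.68 Å for C5-N8 is 0.17 Å longer than the calculated value.

The hydroxyl bond carries a bond order of 0.32 for O4-H4. Its computed lengths are O4-H4 measuring 0.99 Å at the path's reactant end and O4-H4 measuring 1.28 Å in the transition structure. The forecast of 1.15 Å for O4-H4 is 0.13 Å shorter than the calculated value. The guess that the shared proton would sit closer to O4 did not hold, as it lies closer to O3 at the saddle. Electronic energies include no zero-point energy, while a hydrogen moves in this step. The drawing leaves out a hydrogen bond from a hydrogen on nitrogen that stays on its atom to O3, present at the start and at the end. The path ends with the imidazole off the carbon, and a shallow adduct in between cannot be ruled out at the reference level.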